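In `c1(CN2CCC3(CC2)OC[CH2:1]CO3)ccc(C(C)(C)C)cc1.c12C(=O)[N:4]([O:2])C(=O)c1cccc2>>C1[CH:1]COC2(O1)CCN(CC2)Cc1ccc(cc1)C(C)(C)C.c12ccccc1C(=O)[N:4]([OH:2])C2=O`, C1 is a ring methylene carbon that carries H1 and a second hydrogen, and each of its two carbon neighbours is a methylene group bonded to a ring oxygen. The ring around these atoms is six-membered, and its two oxygens are joined to one spiro carbon. That spiro carbon also belongs to a piperidine ring, whose nitrogen bears a benzyl group with a tert-butyl substituent on its benzene ring. No oxygen or nitrogen is bonded directly to C1. In the other reactant, O2 is a terminal oxygen bonded only to N4, and N4 sits between the two carbonyl groups of an imide ring fused to a benzene ring. As drawn, the step is a hydrogen atom transfer to the phthalimide N-oxyl radical. In the drawn structures, the C1-H1 bond breaks and the H1-O2 bond forms. The product from the substrate has an unpaired electron on C1, and the other product has a hydroxyl group on N4.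

Three questions are open. How long are the C1-H1 and H1-O2 distances at the saddle point? What does the neighbouring N4-O2 bond look like in each of the three structures? How large is the barrier, and where does the step finish?

The computed saddle point shows H1-O2 measuring 1.19 Å and C1-H1 at 1.34 Å at the saddle point. For comparison, the intact bonds show a C1-H1 length of 1.09 Å in the path's first minimum and an H1-O2 distance of 0.98 Å at the product end. The next bond to examine is N4-O2, which shows N4-O2 measuring 1.25 Å at the reactant end, an N4-O2 distance of 1.33 Å in the transition structure and an N4-O2 distance of 1.36 Å at the path's end.

Energies are stated in the setting: gas-phase electronic energy, with barriers counted from the complex of both partners. The source of both energies and geometries is the neural network potential OrbMol v2. The potential imitates ωB97M-V with def2-TZVPD. Every electronic energy carries a correction from a small network taught on related steps at the potential's target DFT level. This step has a barrier that comes to 27.0 kcal/mol. It comes with an energy of reaction of 18.6 kcal/mol from start to end of the path, where the products stay together as one complex. The start is one located arrangement of the partners, in one conformer, which need not be the lowest. Zero-point energy is not part of the electronic energies, while a hydrogen moves in this step.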